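Groups sit on or next to the reacting atoms in the labelled reaction `C/[N:7]=[N+:2](\C)[N-:4]C(=O)C(F)(F)F.N#CC[CH:3]=[CH2:5]>>C[N:7]1[N:2](C)[N:4](C(=O)C(F)(F)F)[CH2:5][C@H:3]1CC#N`. As drawn, from left to right, this step is a 1,3-dipolar cycloaddition of an azimine to an alkene. The azimine `C/[N:7]=[N+:2](\C)[N-:4]C(=O)C(F)(F)F` is an open chain of three nitrogen atoms, N7, N2 and N4. N7 bears a methyl group and is joined by a double bond to N2, which bears the other methyl group and the formal positive charge. N4 carries the formal negative charge and a trifluoroacetyl group, whose carbonyl carbon is bonded directly to it. The alkene `N#CC[CH:3]=[CH2:5]` has a terminal double bond: C5 is a methylene end with two hydrogens, and C3 bears one hydrogen and a cyanomethyl group, a methylene unit that links C3 to the cyano group. The two new bonds join the ends of the nitrogen chain to the two alkene carbons: N7-C3 forms and N4-C5 forms. N7-N2 drops to a single bond, and C3-C5 drops to a single bond. The product `C[N:7]1[N:2](C)[N:4](C(=O)C(F)(F)F)[CH2:5][C@H:3]1CC#N` is a five-membered ring of N7, N2, N4, C5 and C3, with three adjacent nitrogen atoms and no formal charge. C3 is a stereocentre in the product, drawn with one configuration. Each barrier stands above the separated molecules; barriers are told in electronic energy, at B3LYP-D3(BJ)/def2-SVP; nothing was optimised in a solvent model: the gas-phase geometries are kept, and the energy in such a model is computed on them as they are. From a conductor-like polarizable continuum model of acetonitrile to the SMD (solvation model based on density) continuum model of acetonitrile this step's barrier goes from 7.9 kcal/mol to 6.8 kcal/mol, and the shift is -1.1 kcal/mol. Across the 224 steps counted in this class, a median shift of -0.7 kcal/mol is found, and a span of -1.2 kcal/mol to -0.3 kcal/mol for eight of ten; this step, itself counted, lies within that span. For a further step that belongs to this class, to get the barrier in the SMD model of acetonitrile, take 0.7 kcal/mol off the one in the conductor-like model of acetonitrile, the margin being 0.5 kcal/mol, the span's greatest distance from the median; what the margin covers is the shift's spread among the counted steps, not a model's error; with 0.5 kcal/mol of margin on 0.7 kcal/mol, eight cases of ten share the sign of the shift, while its size runs from -1.2 kcal/mol to -0.3 kcal/mol. This step's barrier by the rule is 7.9 kcal/mol less 0.7 kcal/mol, which is 7.2 kcal/mol, while the SMD model of acetonitrile gives 6.8 kcal/mol; the two lie 0.4 kcal/mol apart, inside the margin; without the 0.7 kcal/mol of the rule the gap is 1.1 kcal/mol. On the same geometries the more reliable ωB97M-V/def2-TZVP puts this step's gas-phase barrier 7.5 kcal/mol higher than B3LYP-D3(BJ)/def2-SVP does.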